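`CCC/[C:6](C)=[S+:2]/[O-:9].FC(F)[C:7]#[CH:1]>>CCC[C@:6]1(C)[S:2][O:9][CH:1]=[C:7]1C(F)F`

`CCC/[C:6](C)=[S+:2]/[O-:9].FC(F)(F)[C:7]#[CH:1]>>CCC[C@@:6]1(C)[S:2][O:9][CH:1]=[C:7]1C(F)(F)F`

Taken from left to right as drawn, the one reaction is a 1,3-dipolar cycloaddition of a sulfine (a thiocarbonyl oxide) to an alkyne and so is the other.

The difluoromethyl member and the trifluoromethyl member start from the same sulfine on the left-hand side: C6 carries a propyl and a methyl group and is double-bonded to S2, and S2 is bonded to O9, with a positive formal charge on S2 and a negative one on O9. Its partner in each case is a terminal alkyne, with a hydrogen on C1 and a triple bond between C7 and C1. On the right-hand side of each reaction stands one molecule with a ring of five atoms: C6, S2, O9, C1 and C7. Two bonds are new there, C6-C7 and O9-C1, and they close the ring. C6-S2 drops to a single bond, C7-C1 is a double bond on the right-hand side, and the formal charges are gone. Every pair of atoms bonded on the left-hand side is still bonded on the right-hand side, so no bond is gone. The one group that changes sits directly on C7, an atom whose bonds change, on both sides of the reaction: on an alkyne carbon on the left-hand side, on a ring carbon on the right-hand side. It is a difluoromethyl group in the difluoromethyl member and a trifluoromethyl group in the trifluoromethyl member.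

Neither the level nor the medium changes: each number is a reaction energy at B3LYP-D3(BJ)/def2-SVP in the gas phase; lower means further towards the negative; at 1.0 kcal/mol or less apart, two reaction energies are too close to call; the structures of reactants and products were optimised once, at B3LYP-D3(BJ)/def2-SVP, and their harmonic frequencies come from that level too; both reaction energies are defined alike: the difference between the separate, relaxed molecules of the two sides, with the left-hand side subtracted; the zero-point-corrected energy of a molecule is its electronic energy together with what its harmonic vibrations hold at absolute zero. In electronic energy the difluoromethyl member shows a reaction energy of -66.0 kcal/mol, the trifluoromethyl member one of -68.8 kcal/mol: the trifluoromethyl member is lower in reaction energy by 2.8 kcal/mol. In the zero-point-corrected energy, -61.6 kcal/mol is computed as the reaction energy of the difluoromethyl member, -64.4 kcal/mol as that of the trifluoromethyl member; the two differ by 2.8 kcal/mol, with the trifluoromethyl member the lower. The difference, the trifluoromethyl member's reaction energy less the difluoromethyl member's, is itself a reaction energy: that of a formal exchange, the trifluoromethyl member's reaction run forwards and the difluoromethyl member's run backwards. On going from electronic energy to the zero-point-corrected energy the reaction energy of the difluoromethyl member shifts by +4.4 kcal/mol, the one of the trifluoromethyl member by +4.4 kcal/mol: the difference stays at -2.8 kcal/mol, the same to the tenth. The count for this class covers 566 pairs built from 461 reactions: this change of the kind of energy shifts a reaction energy by 4.3 kcal/mol and the difference within a pair by 0.2 kcal/mol, median sizes; in eight pairs out of ten the difference changes by at most 0.3 kcal/mol; for the 435 pairs that can be ranked in electronic energy, the ranking in the zero-point-corrected energy is the same in 422, reversed in none and too close to call in 13; this pair was itself counted. If the pair is a new one of this class, estimate the difference in the zero-point-corrected energy by the one in electronic energy; eight times out of ten the two lie within 0.3 kcal/mol; in 422 of the 435 ranked pairs the lower member stays the same; the 0.2 kcal/mol of a difference compares with 4.3 kcal/mol for a reaction energy on its own: at least double; the counts compare one setting with the other and give no verdict on the harmonic treatment. In this pair the difference is the same to the tenth at both settings, within the rule's 0.3 kcal/mol; in electronic energy as in the zero-point-corrected energy, the lower reaction energy belongs to the trifluoromethyl member.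

How often such an estimate holds was counted on some computed cases of the class; for further cases it may hold less often.

A basis as small as def2-SVP describes oxidised sulfur poorly. With the geometries unchanged, a better level, ωB97M-V/def2-TZVP, gives electronic reaction energies of -53.3 kcal/mol for the difluoromethyl member and -56.1 kcal/mol for the trifluoromethyl member.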